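`Clc1cccc([C@@H:3]2[CH:7]=[CH:6][CH2:8][CH:11]=[CH:5]2)c1`

On C3 of the reactant sit one hydrogen, H3, and a chlorophenyl group; on C8 sit two hydrogens, of which H8 is the one that leaves. The reaction as drawn is `Clc1cccc([C@@H:3]2[CH:7]=[CH:6][CH2:8][CH:11]=[CH:5]2)c1>>Clc1cccc(-[c:3]2[cH:7][cH:6][cH:8][cH:11][cH:5]2)c1.[H][H]`. The step drawn here, read from left to right, is a loss of dihydrogen from a cyclohexa-1,4-diene to an arene.

The reactant holds a six-membered carbocycle, joined through C3 to a benzene ring that carries a chlorine atom. That chlorine stands meta to the link between the two rings. Around the carbocycle the atoms run C3, C7, C6, C8, C11, C5 and back to C3. As drawn, C7-C6 and C11-C5 are its two double bonds, and C3 and C8 are its two saturated atoms. Each of these is flanked by two alkene carbons: C7 and C5 at C3, C6 and C11 at C8. C3 has three carbon neighbours, and C8 is a methylene carbon with two. C7, C6, C11 and C5 each bear one hydrogen and no other group. The chlorine and the atoms of the benzene ring carry no labels and stand outside the bonds that change.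

Two bonds break, H3-C3 and C8-H8, and one forms, H3-H8, which joins the two departing hydrogens into the second product, dihydrogen. All six bonds of the carbocycle change order: C3-C7, C3-C5, C6-C8 and C8-C11 gain double-bond character, and C7-C6 and C11-C5 give up double-bond character. What is new in the organic product is a second arene ring, in which C3 bears the chlorophenyl group as its one substituent and C8 bears one hydrogen.

Both barriers count from the reactant at its lowest located minimum, at B3LYP-D3(BJ)/def2-SVP in the gas phase, with geometries and harmonic frequencies of that level; in this class one molecule passes through the saddle point. Vibrations keep half a quantum each even at absolute zero: the zero-point energy; its change on the way to the saddle point goes into the barrier. This reaction's barrier: 45.3 kcal/mol in electronic energy, 40.3 kcal/mol with zero-point energy; the correction is -5.0 kcal/mol. In the 74 reactions counted for this class the median correction is -4.6 kcal/mol, four in five from -5.0 kcal/mol to -4.4 kcal/mol. Among these reactions a correction of -4.6 kcal/mol brought the electronic barrier to the one with zero-point energy, within a margin of 0.4 kcal/mol, in at least four cases in five. What the median correction gives here, 40.7 kcal/mol, misses the computed 40.3 kcal/mol by 0.4 kcal/mol: inside the margin.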